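The bonds to make and break in `CC(N[CH:5](C)C)[C:1](O)=[O:7]>>CC1N[C:5](C)(C)[C:1]1(O)[OH:7]` are these: C5-C1 forms, O7-H5 forms, and C5-H5 breaks. By its class are meant the steps of two public data sets, computed anew, that share its pattern of bonds formed, broken and changed in order between the same elements.

The reactant is alanine with an isopropyl group on its nitrogen, so the molecule holds a secondary amine and a carboxylic acid. C1 is the carboxyl carbon: it carries the doubly bonded O7, a hydroxyl group and the alpha carbon. The alpha carbon bears a methyl group, a hydrogen and the nitrogen. C5 is the methine carbon of the isopropyl group: it carries two methyl groups, the nitrogen and H5. C5 and C1 have no bond to each other in the reactant; they are linked through the nitrogen and the alpha carbon. H5 starts on C5 and ends on O7, and O7 is attached to the same carbon that takes up the new bond from C5. In the same step, C1-O7 drops to a single bond. The hydroxyl group already on C1 stays in place, and the alpha carbon keeps its methyl group and its hydrogen. Both sides are neutral as drawn, with no formal charge on any atom. At the saddle point the reacting atoms C5, H5, O7 and C1 form a ring of four atoms. The product has a new four-membered ring, made up of the nitrogen, the alpha carbon, C1 and C5. C1 now bears two hydroxyl groups, and C5 bears two methyl groups and no hydrogen.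

The geometries come from B3LYP-D3(BJ)/def2-SVP; the barriers, electronic energies in the gas phase, count from the minimum at the reactant end of the path. 88.7 kcal/mol at B3LYP/def2-SVP, 87.7 kcal/mol at B3LYP-D3(BJ)/def2-SVP: this step's barrier moves by -1.0 kcal/mol between the two. For that change the class's median is -0.5 kcal/mol over 95 steps computed alike; eight of ten lie between -1.4 kcal/mol and 0.0 kcal/mol; this step lies inside that span. Between B3LYP/def2-SVP and B3LYP-D3(BJ)/def2-SVP the class's median move is small, -0.5 kcal/mol: on a next step of this class computed alike it is the allowance that counts: 0.9 kcal/mol around the barrier at B3LYP/def2-SVP with the median added, as in eight of ten or more of these steps. On this step itself 88.7 kcal/mol with the median added gives 88.2 kcal/mol, 0.5 kcal/mol from the 87.7 kcal/mol at B3LYP-D3(BJ)/def2-SVP: within that allowance; with nothing added the two barriers lie 1.0 kcal/mol apart; this step is itself among the 95 steps counted.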